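In `[CH2:3]=[CH:5][CH2:11][O:10][c:6]1cc[cH:2][cH:9][c:7]1C(N)=O` a benzene ring carries two substituents on neighbouring carbons: C6 bears the ether oxygen O10, and C7 bears the carboxamide group. O10 is joined to an allyl chain through its methylene carbon C11; C5 is the middle carbon of that chain, and C3 is its terminal alkene carbon. On the other side of C7, the ring continues with C9 and C2, each bearing one hydrogen. The reaction as drawn is `NC(=O)[c:7]1[c:6]([O:10][CH2:11][CH:5]=[CH2:3])cc[cH:2][cH:9]1>>NC(=O)[C@:7]1([CH2:3][CH:5]=[CH2:11])[C:6](=[O:10])C=C[CH:2]=[CH:9]1`. The carboxamide group stays on C7 on both sides of the arrow. In the product, the ring of six carbons is a dienone: C6 is a ketone carbon, and C7 has four single bonds, to the carboxamide carbon, C6, C9 and C3. The allyl chain is now attached through C3, and C11 has become its terminal alkene carbon.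

Setting the two sides against each other gives the bond changes. One bond forms and one breaks: C7-C3 forms and O10-C11 breaks in the same step. Within the chain, C5-C3 drops to a single bond and C11-C5 rises to a double bond. C6-O10 rises to a double bond and gives the ketone. In the ring, C7-C6 drops to a single bond, C9-C7 drops to a single bond, and C2-C9 rises to a double bond. The two unlabelled ring carbons between C6 and C2 hold the second ring double bond of the product. At the saddle point, C7, C6, O10, C11, C5 and C3 form a ring of six atoms with a boat shape, and C9-C7 and C2-C9 lie outside that ring. What remains to be asked is how high the barrier of this step is.

Each number in a solvent rests on single points at the gas-phase geometries, in electronic energy at B3LYP-D3(BJ)/def2-SVP, and is set against the gas phase; the barrier is counted from the minimum at the reactant end of the path; up to 0.5 kcal/mol counts as about the same. The calculation gives this step a barrier of 30.1 kcal/mol in the gas phase. In acetonitrile the barrier moves down 0.4 (conductor-like model) and up 0.1 (SMD), in toluene down 0.2 and up 0.2, in kcal/mol: all four lie within 0.5 and count as about the same as in the gas phase. By charge is meant the IAO charge. The labelled atoms are, as drawn, the ring carbons C7, C6, C9 and C2, the oxygen O10 and the allyl carbons C11, C5 and C3, at which C7-C3 forms, O10-C11 breaks, and C6-O10, C11-C5, C7-C6, C5-C3, C9-C7 and C2-C9 change in bond order. Signs aside, the labelled atoms bear 0.24 e more charge at the transition state than at the reactant end of the path. Take the 2,962 steps computed alike whose labelled atoms bear over 0.10 e more charge, signs aside, at the transition state: in every 100 of them acetonitrile in the conductor-like model lowers the barrier in 71, leaves it about the same in 20 and raises it in 9; this step is among the 20 with about the same barrier; in SMD acetonitrile leaves this step's barrier about the same. With the geometries unchanged, a better level, ωB97M-V/def2-TZVP, gives this step a gas-phase barrier of 38.3 kcal/mol.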